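Can you take me through this reaction and tell me what its barrier comes to?

Look at the drawing, and at what sits on each reacting atom: `CC(=O)[C:4]#[N+:3][O-:9].CC(=O)[C:8]#[CH:6]>>CC(=O)[c:4]1[n:3][o:9][cH:6][c:8]1C(C)=O`. As drawn, from left to right, this step is a 1,3-dipolar cycloaddition of a nitrile oxide to an alkyne.

The molecule on the left is the nitrile oxide. An acetyl group sits on C4, and C4 is joined by a triple bond to N3. N3 carries a formal positive charge and is bonded to O9, which carries a formal negative charge. The reacting atoms of this molecule therefore run in a chain: C4, N3, O9. The other molecule is the alkyne, and its triple bond joins C8 and C6. C8 carries a second acetyl group, and C6 carries a hydrogen.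

Two bonds form in this step. C4-C8 forms between the two carbons that bear the acetyl groups. O9-C6 forms between the oxygen of the nitrile oxide and the hydrogen-bearing carbon of the alkyne. The bonds C4-N3, C8-C6 and N3-O9 stay between the same atoms, and none of the three breaks. C4-N3 and C8-C6 are triple bonds as drawn on the left and ring bonds as drawn on the right.

At the saddle point the reacting atoms C4, N3, O9, C6 and C8 form a ring of five atoms.

The product holds one new ring, closed by C4-C8 and O9-C6. Its drawing has no formal charges. C4 and C8 still bear their acetyl groups, now on neighbouring ring atoms, and C6 still bears its hydrogen.

The geometries come from B3LYP-D3(BJ)/def2-SVP; the barriers, electronic energies in the gas phase, count from the separated molecules. 12.3 kcal/mol at B3LYP/def2-SVP, 5.8 kcal/mol at B3LYP-D3(BJ)/def2-SVP: this step's barrier moves by -6.5 kcal/mol between the two. In its class, 107 steps computed alike, the same change comes to -6.7 kcal/mol in the median and to between -8.5 kcal/mol and -5.2 kcal/mol in eight of ten: this step lies inside that span. What to allow for on a next step of this class computed alike: 1.8 kcal/mol around the barrier at B3LYP/def2-SVP with the class's median added, as in eight of ten or more of these steps. This step's own sum, 5.6 kcal/mol, misses its barrier at B3LYP-D3(BJ)/def2-SVP by 0.2 kcal/mol: within the allowance.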